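I start with the drawing: `[CH2:1]=[NH+:8][CH2-:6].CCO[C:7]1=[CH:5]CCC1>>CCO[C@@:7]12CCC[C@@H:5]1[CH2:6][NH:8][CH2:1]2`. I read the small partner. It is a chain of three heavy atoms, C1, N8 and C6. N8 sits in the middle, carries one hydrogen and has the formal plus charge. C1 is a methylene end, doubly bonded to N8. C6 is the other methylene end, singly bonded to N8, and it has the formal minus charge. Now the other partner. C7 carries the ethoxy group through its oxygen and has no hydrogen. C5 is its neighbour across the double bond and carries one hydrogen. Each of the two is also bonded to a methylene of the ring. That ring holds five carbons. As drawn, from left to right, this step is a 1,3-dipolar cycloaddition of an azomethine ylide to an alkene. The group on the reacting carbon of the ring sits under the dipole's middle atom, and the ring that holds the reacting double bond points away from that atom.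

Now I read off which bonds must change. I compare the two sides. C1-C7 forms. C6-C5 forms. That makes two new bonds. C1-N8 drops to a single bond. C7-C5 drops to a single bond. A new ring closes through C1, C7, C5, C6 and N8, and it shares C7 and C5 with the old ring. The ethoxy group stays on C7. The hydrogen on N8 stays, and the hydrogen on C5 stays too. In the product N8 carries no formal charge.

Those are drawn facts. The path itself needs the calculation, and I fix the terms for it. Energies are given in electronic energy at B3LYP-D3(BJ)/def2-SVP in the gas phase and a barrier is counted from the complex of the two partners, unless something else is named. Bond orders are Wiberg bond orders in the IAO basis.

I look at C1, C7, C6 and C5, and at 25% of the stretch of the path in which the bonds change, the electronic energy at B3LYP-D3(BJ)/def2-SVP in the gas phase is 8.6 kcal/mol above the complex of the two partners, with C1-C7 at 2.68 Å (bond order 0.13), C6-C5 at 2.57 Å (0.15).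

Where does the transition state lie? The transition state lies at 36% of the stretch of the path in which the bonds change.

How high does it stand? The climb comes out as a 9.5 kcal/mol barrier in electronic energy above the complex of the two partners at B3LYP-D3(BJ)/def2-SVP in the gas phase. Beside it stands a 9.5 kcal/mol barrier in electronic energy above the complex of the two partners at ωB97M-V/def2-TZVP//B3LYP-D3(BJ)/def2-SVP in the gas phase.

Is that transition state early or late? Early or late is judged here by the bond orders: on average the two forming bonds have come 25% of their way at the transition state (early under 40%, late over 60%), which makes it early; the place on the way, in per cent of the stretch, is a second measure. The path has a single stage.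

I go on to C1-C7 and C6-C5 once more, and at 73% of the stretch of the path in which the bonds change, the electronic energy at B3LYP-D3(BJ)/def2-SVP in the gas phase is 12.9 kcal/mol below the complex of the two partners, with C1-C7 at 2.09 Å (bond order 0.69), C6-C5 at 1.93 Å (0.79). The point at 73% of that stretch is not the path's end: its energy stands 42.9 kcal/mol above the minimum at the product end of the path. The step has a reaction energy of -55.8 kcal/mol in electronic energy between the minima at the two ends of the path at B3LYP-D3(BJ)/def2-SVP in the gas phase. On the same geometries the more reliable ωB97M-V/def2-TZVP gives this step a reaction energy of -66.5 kcal/mol.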